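Notes on one cycloaddition step, starting from the drawings. Partner A is `C=C[C:3]#[N+:7][O-:8]`, which bears C3, N7 and O8, and partner B is `O=C/[CH:5]=[CH:9]/c1ccco1`, which bears C5 and C9. In partner A a vinyl group sits on C3, and the three reacting atoms run in a row, with a formal plus on N7 and a formal minus on O8. In partner B the aldehyde group sits on C5 and the furan ring sits on C9; the alkene between them is drawn trans. The whole step is `C=C[C:3]#[N+:7][O-:8].O=C/[CH:5]=[CH:9]/c1ccco1>>C=C[C:3]1=[N:7][O:8][C@H:9](c2ccco2)[C@H:5]1C=O`.

What has to happen? Two new bonds: C3-C5 forms and O8-C9 forms. That joins C3, N7, O8, C9 and C5 into a ring. In the drawings the triple bond of C3-N7 becomes a double bond and C5-C9 drops to a single bond. Nothing breaks outright.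

Open questions for myself: how close have the two pairs of atoms come at the saddle point? Do both new bonds change in one go, and in which sequence? How high is the climb, and where does the step end?

Geometry next. The reacting atoms form a five-membered ring at the saddle point, and the optimised structure has lengths of 2.12 Å for C3-C5 and 2.34 Å for O8-C9 at the transition state. For reference, the finished ring shows a C3-C5 distance of 1.53 Å at the product end of the path and an O8-C9 distance of 1.47 Å.

To put the bonding in numbers I need a definition: by bond order is meant the Wiberg bond order in the IAO basis, by charge the IAO charge, at B3LYP-D3(BJ)/def2-SVP. On that scale C3-C5 has made 34% of its change in bond order at the transition state, and O8-C9 has made 24% of its change in bond order. For the pair as a whole, on average the two forming bonds stand at 29% of their change in bond order. As for location on the path, this is an early transition state.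

Does an intermediate show up between the two bond formations? In the calculation the path has a single stage. Within it, along the path C3-C5 changes before O8-C9.

Which partner hands over electrons? The computed split at the saddle point is a net charge of -0.01 e on partner A at the transition state and a net charge of 0.01 e on partner B at the transition state.

Now energies, and the convention for them: barriers are counted from the complex of the two partners; unless something else is named they are given in electronic energy with zero-point energy, in the gas phase, at ωB97M-V/def2-TZVP//B3LYP-D3(BJ)/def2-SVP. What does it cost to bend each partner into shape? Here the electronic distortion energy of partner B at B3LYP-D3(BJ)/def2-SVP in the gas phase, 4.9 kcal/mol, is smaller than that of partner A, 20.8 kcal/mol. The climb itself comes out as a barrier of 17.0 kcal/mol in electronic energy with zero-point energy above the complex of the two partners at ωB97M-V/def2-TZVP//B3LYP-D3(BJ)/def2-SVP in the gas phase. For the end point the calculation gives a reaction energy in electronic energy with zero-point energy between the minima at the two ends of the path at ωB97M-V/def2-TZVP//B3LYP-D3(BJ)/def2-SVP in the gas phase that comes to -30.5 kcal/mol.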